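What barrier and what reaction energy does the step `Br[C:6]([CH:1]=[CH2:8])=[CH2:7].C/[N:5]=[CH:2]/c1cccnc1>>C[N:5]1[CH2:8][CH:1]=[C:6](Br)[CH2:7][C@@H:2]1c1cccnc1` have at each of three levels of theory, and how far do those barriers differ?

Two bonds have to be made: C7-C2 and C8-N5. Nothing comes apart as drawn: C2-N5, C7-C6 and C1-C8 each drop to a single bond, and C6-C1 rises to a double bond. As drawn, from left to right, this step is a hetero-Diels-Alder reaction of a diene with a heterodienophile. In the reactants, C8, C1, C6 and C7 form the diene, with the bromine on C6, while C2 and N5 form the heterodienophile, with the pyridine ring on C2 and the methyl group on N5. The drawn product holds a six-membered ring of N5, C8, C1, C6, C7 and C2.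

The saddle point and the minima on both sides were optimised at B3LYP-D3(BJ)/def2-SVP in gas phase. At the saddle point the reacting atoms form a ring of six atoms, and the transition state is endo. The other two levels, B3LYP/6-31G(d) and PBE0-D3(BJ)/def2-SVP, are single points on those geometries. Three questions stand open. How high is the barrier at each level? What reaction energy does each level give? By how much does each single-point barrier differ from the barrier at the geometry's own level?

For the answers, unless the sentence names something else, read every energy as electronic energy at B3LYP-D3(BJ)/def2-SVP in the gas phase and every barrier as measured from the separated molecules. Between the separated reactants and the saddle point, the calculation finds a 15.1 kcal/mol barrier at B3LYP-D3(BJ)/def2-SVP in the gas phase, in electronic energy, above the separated molecules. The next single point on the same structures yields a 29.6 kcal/mol barrier at B3LYP/6-31G(d)//B3LYP-D3(BJ)/def2-SVP in the gas phase, in electronic energy, above the separated molecules. The remaining single point yields a 13.1 kcal/mol barrier at PBE0-D3(BJ)/def2-SVP//B3LYP-D3(BJ)/def2-SVP in the gas phase, in electronic energy, above the separated molecules.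

Now the product against the reactants. Here the geometry's own level returns a reaction energy of -32.7 kcal/mol at B3LYP-D3(BJ)/def2-SVP in the gas phase, in electronic energy, between the separate, relaxed molecules of the two sides. The next single point comes to a reaction energy of -22.8 kcal/mol at B3LYP/6-31G(d)//B3LYP-D3(BJ)/def2-SVP in the gas phase, in electronic energy, between the separate, relaxed molecules of the two sides. The remaining one comes to a reaction energy of -42.5 kcal/mol at PBE0-D3(BJ)/def2-SVP//B3LYP-D3(BJ)/def2-SVP in the gas phase, in electronic energy, between the separate, relaxed molecules of the two sides.

That leaves the third question, taken in the same order. For the next single point, set against B3LYP-D3(BJ)/def2-SVP, B3LYP/6-31G(d)//B3LYP-D3(BJ)/def2-SVP raises the barrier, counted from the separated molecules, by 14.5 kcal/mol; both barriers are in electronic energy in the gas phase. For the remaining single point, set against B3LYP-D3(BJ)/def2-SVP, PBE0-D3(BJ)/def2-SVP//B3LYP-D3(BJ)/def2-SVP lowers the barrier, counted from the separated molecules, by 2.0 kcal/mol; both barriers are in electronic energy in the gas phase. Outside that comparison, ωB97M-V/def2-TZVP, which benchmarks usually find more accurate, gives this step a barrier of 22.3 kcal/mol on the same geometries.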